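`C=C[N:8]=[N+:9]=[N-:6].COC[CH:3]=[C:1](C)C`

A ring of five atoms carries the bond changes of this step: N8, N9 and N6 of the azide chain, with C3 and C1 of the alkene, in the reaction `C=C[N:8]=[N+:9]=[N-:6].COC[CH:3]=[C:1](C)C>>C=C[N:8]1[N:9]=[N:6][C@H:3](COC)[C:1]1(C)C`. As drawn, from left to right, this step is a 1,3-dipolar cycloaddition of an azide to an alkene. N8 bears the vinyl group, C1 bears two methyl groups and C3 bears the methoxymethyl group. Two bonds must form, N8-C1 and N6-C3. N8-N9 drops to a single bond, and C1-C3 drops to a single bond.

How high is the barrier of this step? What number does the same saddle point carry when the kind of energy changes, when the level of theory changes, and when a continuum medium surrounds the molecules?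

An energy needs a convention before it can be quoted: unless something else is named, an energy here is an electronic energy at ωB97M-V/def2-TZVP on geometries from B3LYP-D3(BJ)/def2-SVP in the gas phase and a barrier is counted from the separated molecules. The calculation gives the step a 19.7 kcal/mol barrier above the separated molecules, in electronic energy at ωB97M-V/def2-TZVP//B3LYP-D3(BJ)/def2-SVP in the gas phase.

Zero-point energy is the vibrational energy that a molecule retains even in its lowest quantum state. With this term the saddle point stands at a 20.6 kcal/mol barrier above the separated molecules, in electronic energy with zero-point energy at ωB97M-V/def2-TZVP//B3LYP-D3(BJ)/def2-SVP in the gas phase. The next kind of energy brings a 20.1 kcal/mol barrier above the separated molecules, in enthalpy at ωB97M-V/def2-TZVP//B3LYP-D3(BJ)/def2-SVP in the gas phase. Free energy then appears as a 33.2 kcal/mol barrier above the separated molecules, in free energy (harmonic, 1 atm) at ωB97M-V/def2-TZVP//B3LYP-D3(BJ)/def2-SVP in the gas phase. The treatment of the low modes yields a 34.0 kcal/mol barrier above the separated molecules, in free energy (low modes after Grimme, 1 atm) at ωB97M-V/def2-TZVP//B3LYP-D3(BJ)/def2-SVP in the gas phase. The standard state comes next, with a 31.4 kcal/mol barrier above the separated molecules, in free energy (harmonic, 1 M) at ωB97M-V/def2-TZVP//B3LYP-D3(BJ)/def2-SVP in the gas phase. Both choices applied at once give a 32.1 kcal/mol barrier above the separated molecules, in free energy (low modes after Grimme, 1 M) at ωB97M-V/def2-TZVP//B3LYP-D3(BJ)/def2-SVP in the gas phase. On the geometry's own level, the barrier, counted from the separated molecules, rises by 12.4 kcal/mol when free energy (low modes after Grimme, 1 M) takes the place of electronic energy at B3LYP-D3(BJ)/def2-SVP in the gas phase.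

What happens when the structures stay and the method is exchanged? Level after level on the same structures (the saddle point and the minima on both sides, from B3LYP-D3(BJ)/def2-SVP), the barrier in electronic energy above the separated molecules in the gas phase reads 12.4 kcal/mol at B3LYP-D3(BJ)/def2-SVP, 17.2 kcal/mol at B3LYP-D3(BJ)/def2-TZVP, 17.1 kcal/mol at M06-2X/6-31G(d), 22.4 kcal/mol at M06-2X/def2-TZVP and 19.7 kcal/mol at ωB97M-V/def2-TZVP. Each of these levels also has its shift against the level of the geometries. In the first comparison, going from B3LYP-D3(BJ)/def2-SVP to B3LYP-D3(BJ)/def2-TZVP//B3LYP-D3(BJ)/def2-SVP, in electronic energy in the gas phase, raises the barrier, counted from the separated molecules, by 4.8 kcal/mol. In the second, going from B3LYP-D3(BJ)/def2-SVP to M06-2X/6-31G(d)//B3LYP-D3(BJ)/def2-SVP, in electronic energy in the gas phase, raises the barrier, counted from the separated molecules, by 4.7 kcal/mol. In the third, going from B3LYP-D3(BJ)/def2-SVP to M06-2X/def2-TZVP//B3LYP-D3(BJ)/def2-SVP, in electronic energy in the gas phase, raises the barrier, counted from the separated molecules, by 10.0 kcal/mol.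

Four continuum media remain. For the first, at B3LYP-D3(BJ)/def2-SVP, in electronic energy, a conductor-like polarizable continuum model of acetonitrile in place of the gas phase moves the barrier, counted from the separated molecules, by 1.0 kcal/mol: the two values count as about the same. For the second, at B3LYP-D3(BJ)/def2-SVP, in electronic energy, the SMD (solvation model based on density) continuum model of acetonitrile in place of the gas phase moves the barrier, counted from the separated molecules, by 0.4 kcal/mol: the two values count as about the same. For the third, at B3LYP-D3(BJ)/def2-SVP, in electronic energy, a conductor-like polarizable continuum model of toluene in place of the gas phase moves the barrier, counted from the separated molecules, by 0.6 kcal/mol: the two values count as about the same. For the fourth, at B3LYP-D3(BJ)/def2-SVP, in electronic energy, the SMD (solvation model based on density) continuum model of toluene in place of the gas phase moves the barrier, counted from the separated molecules, by 0.5 kcal/mol: the two values count as about the same.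

Where does the step lead? The path has a reaction energy of -23.8 kcal/mol between the minima at the two ends of the path, in electronic energy at B3LYP-D3(BJ)/def2-SVP in the gas phase. The calculation also finds a reaction energy of -28.6 kcal/mol between the minima at the two ends of the path, in electronic energy at ωB97M-V/def2-TZVP//B3LYP-D3(BJ)/def2-SVP in the gas phase.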